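`F[C:6]F.C[C:4](C)=[CH:2]c1ccoc1>>C[C:4]1(C)[C:6](F)(F)[C@H:2]1c1ccoc1`

`F[C:6]F.C[C:4](C)=[CH:2]C1OCCO1>>C[C:4]1(C)[C:6](F)(F)[C@@H:2]1C1OCCO1`

The two reactions drawn here belong to one class: read from left to right, each is an addition of a singlet carbene to an alkene (cyclopropanation).

One thing differs between the two drawings: the group on C2, which is a 3-furyl group in the 3-furyl member and a 1,3-dioxolan-2-yl group in the 1,3-dioxolan-2-yl member. Everything else is shared. The carbene partner is a single carbon, C6, carrying two fluorine atoms. The alkene partner has the double bond C4-C2; C4 carries two methyl groups, and C2 carries one hydrogen and the varied group. In both reactions two new bonds form, C6-C4 and C6-C2, and C4-C2 drops to a single bond. No bond breaks outright. The varied group sits directly on C2, an atom at which a new bond forms. In the 3-furyl member it is an unsaturated five-membered ring with one oxygen, joined to C2 through a ring carbon that has no bond to that oxygen. In the 1,3-dioxolan-2-yl member it is a saturated five-membered ring with two oxygens, joined to C2 through the carbon between them. Each product is a cyclopropane, the three-membered ring of C2, C4 and C6, with two fluorines on C6, two methyls on C4, and one hydrogen and the intact varied group on C2.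

Gaps of 1.0 kcal/mol or less are left uncalled; the geometries come from B3LYP-D3(BJ)/def2-SVP for both levels; both members' barriers are counted from the separated molecules; the kind of energy and the medium stay the same throughout: electronic energy, in the gas phase.

At M06-2X/def2-TZVP, the 3-furyl member has a barrier of 4.3 kcal/mol and the 1,3-dioxolan-2-yl member one of 2.4 kcal/mol: the 1,3-dioxolan-2-yl member has the lower one, by 1.9 kcal/mol.

The 3-furyl member's barrier stands at 6.6 kcal/mol and the 1,3-dioxolan-2-yl member's at 4.6 kcal/mol at ωB97M-V/def2-TZVP, a gap of 2.0 kcal/mol with the 1,3-dioxolan-2-yl member as the lower.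

From M06-2X/def2-TZVP to ωB97M-V/def2-TZVP the 3-furyl member's barrier moves by +2.3 kcal/mol and the 1,3-dioxolan-2-yl member's by +2.2 kcal/mol; taken as the 1,3-dioxolan-2-yl member's barrier less the 3-furyl member's, the gap is -1.9 kcal/mol at M06-2X/def2-TZVP and -2.0 kcal/mol at ωB97M-V/def2-TZVP, a move of 0.1 kcal/mol.

With 104 pairs of 75 reactions of this class counted, 2.3 kcal/mol is the median size of a barrier's move and 0.1 kcal/mol that of a gap's; eight of ten gaps move by 0.2 kcal/mol or less; where the gap is called at M06-2X/def2-TZVP, in 74 pairs, the order holds at ωB97M-V/def2-TZVP in 69, turns in none and is too close to call in 5; this pair is among those counted.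

If a further pair of this class is in question, carry the gap over from M06-2X/def2-TZVP to ωB97M-V/def2-TZVP unchanged and allow 0.2 kcal/mol, which covers eight cases of ten; a single barrier is another matter: its median move, 2.3 kcal/mol, is at least twice the gap's, 0.1 kcal/mol; how true either level is lies outside these numbers.

Here the gap moves by 0.1 kcal/mol and so lies within the 0.2 kcal/mol that eight of ten keep; the order of the two holds, with the 1,3-dioxolan-2-yl member the lower at M06-2X/def2-TZVP as at ωB97M-V/def2-TZVP.

How often such an estimate holds was counted on some computed cases of the class; for further cases it may hold less often.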